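How high is the barrier of this step, and how much does that number depend on the level of theory?

Let us begin with the ring of atoms in which the bonds change: at the saddle point of `F[C:9]([CH:4]=[CH2:3])=[CH2:6].c1coc([CH:1]=[S:2])n1>>F[C:9]1=[CH:4][CH2:3][C@H:1](c2ncco2)[S:2][CH2:6]1`, the reacting atoms C3, C4, C9, C6, S2 and C1 form a ring of six atoms, and the shape is endo. The step drawn here, read from left to right, is a hetero-Diels-Alder reaction of a diene with a thiocarbonyl compound.

Now read the structures slowly. In the diene, C3-C4 and C9-C6 are drawn as double bonds, and the fluorine stands on C9. In the thiocarbonyl compound, C1-S2 is the double bond, and C1 carries a five-membered ring with oxygen and nitrogen in it. Going to the right, two bonds form: C3-C1 and C6-S2. C1-S2 drops to a single bond. C3-C4 drops to a single bond, and so does C9-C6, while C4-C9 rises to a double bond. The drawn product is a six-membered ring with sulfur in it.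

Where do the numbers come from? The saddle point and the minima on both sides were optimised at B3LYP-D3(BJ)/def2-SVP. Every other level here is a single point on those optimised structures. So three questions are open. What is the barrier at the level of the optimisation? What does each other level give? By how much does each value differ from the first one?

Unless something else is named, barriers are counted from the separated molecules and given in electronic energy, in the gas phase, at B3LYP-D3(BJ)/def2-SVP. The starting value in the calculation is a 4.1 kcal/mol barrier in electronic energy above the separated molecules at B3LYP-D3(BJ)/def2-SVP in the gas phase.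

Two of the other levels share one basis set, and the first of this pair gives a 13.6 kcal/mol barrier in electronic energy above the separated molecules at B3LYP/6-31G(d)//B3LYP-D3(BJ)/def2-SVP in the gas phase. Its partner gives a 4.1 kcal/mol barrier in electronic energy above the separated molecules at B3LYP-D3(BJ)/6-31G(d)//B3LYP-D3(BJ)/def2-SVP in the gas phase. The next level brings a functional and a basis set of its own, with an 8.3 kcal/mol barrier in electronic energy above the separated molecules at M06-2X/def2-TZVP//B3LYP-D3(BJ)/def2-SVP in the gas phase. The last functional appears with two basis sets. With the basis set of the optimisation, it yields an 8.0 kcal/mol barrier in electronic energy above the separated molecules at ωB97X-D/def2-SVP//B3LYP-D3(BJ)/def2-SVP in the gas phase. With its other basis set, it yields a 9.2 kcal/mol barrier in electronic energy above the separated molecules at ωB97X-D/6-311+G(d,p)//B3LYP-D3(BJ)/def2-SVP in the gas phase.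

Now the reaction energies, taken in the same order of levels. The optimisation's own level yields a -38.8 kcal/mol reaction energy in electronic energy between the separate, relaxed molecules of the two sides at B3LYP-D3(BJ)/def2-SVP in the gas phase. The pair sharing one basis set gives a -28.7 kcal/mol reaction energy in electronic energy between the separate, relaxed molecules of the two sides at B3LYP/6-31G(d)//B3LYP-D3(BJ)/def2-SVP in the gas phase and a -37.6 kcal/mol reaction energy in electronic energy between the separate, relaxed molecules of the two sides at B3LYP-D3(BJ)/6-31G(d)//B3LYP-D3(BJ)/def2-SVP in the gas phase. The next level gives a -40.4 kcal/mol reaction energy in electronic energy between the separate, relaxed molecules of the two sides at M06-2X/def2-TZVP//B3LYP-D3(BJ)/def2-SVP in the gas phase. The two remaining levels give a -45.7 kcal/mol reaction energy in electronic energy between the separate, relaxed molecules of the two sides at ωB97X-D/def2-SVP//B3LYP-D3(BJ)/def2-SVP in the gas phase and a -42.0 kcal/mol reaction energy in electronic energy between the separate, relaxed molecules of the two sides at ωB97X-D/6-311+G(d,p)//B3LYP-D3(BJ)/def2-SVP in the gas phase.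

That leaves the third question, and we return to the barriers. Start with the pair on the shared basis set: set against B3LYP-D3(BJ)/def2-SVP, B3LYP/6-31G(d)//B3LYP-D3(BJ)/def2-SVP raises the barrier, counted from the separated molecules, by 9.5 kcal/mol; both barriers are in electronic energy in the gas phase. For its partner, set against B3LYP-D3(BJ)/def2-SVP, B3LYP-D3(BJ)/6-31G(d)//B3LYP-D3(BJ)/def2-SVP moves the barrier, counted from the separated molecules, by 0.0 kcal/mol: the two values count as about the same; both barriers are in electronic energy in the gas phase. At the next level, set against B3LYP-D3(BJ)/def2-SVP, M06-2X/def2-TZVP//B3LYP-D3(BJ)/def2-SVP raises the barrier, counted from the separated molecules, by 4.2 kcal/mol; both barriers are in electronic energy in the gas phase. Then comes the last functional with the basis set of the optimisation: set against B3LYP-D3(BJ)/def2-SVP, ωB97X-D/def2-SVP//B3LYP-D3(BJ)/def2-SVP raises the barrier, counted from the separated molecules, by 3.9 kcal/mol; both barriers are in electronic energy in the gas phase. And with its other basis set, set against B3LYP-D3(BJ)/def2-SVP, ωB97X-D/6-311+G(d,p)//B3LYP-D3(BJ)/def2-SVP raises the barrier, counted from the separated molecules, by 5.1 kcal/mol; both barriers are in electronic energy in the gas phase.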